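Start with what is on the page. The first partner is `[CH:6]#[N+:5][CH2-:4]`, a chain of three heavy atoms. C6 at one end carries a single hydrogen and is triple-bonded to the positively charged N5, and C4 at the other end is a methylene carbon with the formal negative charge. The second partner is `C/[CH:3]=[CH:1]\C1CCCC1`, a cis alkene. C3 of its double bond carries a methyl group and C1 carries a cyclopentyl ring, and each of these two carbons also holds one hydrogen. The two ends of the chain differ and the two ends of the double bond differ, so the partners can join in two ways.

Path 1 is drawn as `[CH:6]#[N+:5][CH2-:4].C/[CH:3]=[CH:1]\C1CCCC1>>C[C@@H:3]1[CH:6]=[N:5][CH2:4][C@@H:1]1C1CCCC1`. Here C6-C3 forms and C4-C1 forms, which puts the methine end on the methyl-bearing carbon and the methylene end on the cyclopentyl-bearing carbon. Path 2 is drawn as `[CH:6]#[N+:5][CH2-:4].C/[CH:3]=[CH:1]\C1CCCC1>>C[C@@H:3]1[CH2:4][N:5]=[CH:6][C@@H:1]1C1CCCC1`. Here C6-C1 forms and C4-C3 forms, and the pairing is swapped: the methine end meets the cyclopentyl-bearing carbon and the methylene end meets the methyl-bearing carbon. On either path two bonds form and C3-C1 drops to a single bond. Each product as drawn is a five-membered ring holding one nitrogen, with a carbon-nitrogen double bond in the ring. The two products differ in where that double bond sits relative to the two alkyl groups.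

The forecaster reasoned that two plain alkyl groups would leave a weak electronic bias. The forecaster judged that the near-linear methine end C6 would take up less room than the bent methylene end C4 with its two hydrogens. The forecaster thought that the cyclopentyl ring on C1 would need more room than the methyl group on C3. It argued that a mild electronic preference should point the same way. Matching the ring to the slimmer end should cost least, and the forecaster expected that path 2 would have the lower barrier.

Before any energy, the ground rules: the level is ωB97M-V/def2-TZVP//B3LYP-D3(BJ)/def2-SVP in the gas phase, the energies are given in electronic energy and a barrier is counted from the separated molecules, unless something else is named. The blind forecast that path 2 would have the lower barrier does not hold: the barrier in electronic energy above the separated molecules at ωB97M-V/def2-TZVP//B3LYP-D3(BJ)/def2-SVP in the gas phase on path 1, 10.1 kcal/mol, and that on path 2, 9.7 kcal/mol, are about the same.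

What do the new bonds look like as each ring starts to close? Charges are IAO charges and bond orders are Wiberg bond orders in the IAO basis, at B3LYP-D3(BJ)/def2-SVP. The optimised structure has lengths of 2.39 Å for C6-C3 and 2.47 Å for C4-C1 at the transition state of path 1. At the transition state of path 1, C6-C3 and C4-C1 are about equally far along. The rival structure has lengths of 2.43 Å for C6-C1 and 2.44 Å for C4-C3 at the transition state of path 2. C4-C3 and C6-C1 are about equally far along at the transition state of path 2. The transition state is early in both paths.

Next, the atoms themselves. The carbons of the old double bond carry -0.13 e on C3 at the transition state of path 1 and -0.17 e on C1. On path 2 those carbons carry -0.14 e on C1 at the transition state of path 2 and -0.17 e on C3. At the two ends of the three-atom partner, the two paths are about the same in the charge on C6 and the charge on C4, all at the transition state.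

Back to the barriers: the barrier in electronic energy above the separated molecules at ωB97M-V/def2-TZVP//B3LYP-D3(BJ)/def2-SVP in the gas phase of path 2 and that of path 1 lie 0.4 kcal/mol apart, which counts as about the same. Path 2 and path 1 lie too close to name a winner.

For the two ring products, the reaction energy in electronic energy between the separate, relaxed molecules of the two sides at ωB97M-V/def2-TZVP//B3LYP-D3(BJ)/def2-SVP in the gas phase on path 1, -75.5 kcal/mol, and that on path 2, -75.3 kcal/mol, are about the same. The last comparison goes back to the two barriers: the barrier in electronic energy above the separated molecules at B3LYP-D3(BJ)/def2-SVP in the gas phase on path 1, 7.3 kcal/mol, and that on path 2, 7.1 kcal/mol, are about the same.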